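Reaction as drawn: `Cl[C:7]([CH:8]=[CH2:4])=[CH2:2].CC[C:6](C)=[S:5]>>CC[C@:6]1(C)[CH2:2][C:7](Cl)=[CH:8][CH2:4][S:5]1`. On the diene, chlorine sits on C7, which is bonded to the methylene end C2 and to C8; C8 bears one hydrogen and the second methylene end, C4. On the thiocarbonyl partner, C6 carries a methyl and an ethyl group, and S5 is bonded to C6 alone. So chlorine stands right next to one reacting carbon, C2, while the two alkyl groups sit directly on the other reacting carbon, C6.

The step drawn here, read from left to right, is a hetero-Diels-Alder reaction of a diene with a thiocarbonyl compound.

Two bonds form, C2-C6 and C4-S5, and they close a six-membered ring that runs S5, C6, C2, C7, C8, C4. From the drawing, C6-S5, C2-C7 and C8-C4 each drop to a single bond, and C7-C8 rises to a double bond. Chlorine stays on C7.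

The saddle point and the minima on both sides were optimised at B3LYP-D3(BJ)/def2-SVP in gas phase. At the saddle point the reacting atoms form a ring of six atoms, and the shape is exo, with ethyl as the reference group. Every other level below is a single point on those structures.

Open questions for later me: how high is the barrier at the optimisation's own level? What does the reaction energy come to? How far does each number differ at the other levels, and in which direction?

Convention for these notes: what follows is electronic energy at B3LYP-D3(BJ)/def2-SVP in the gas phase, with each barrier counted from the separated molecules, wherever nothing else is named. Starting from the optimisation's own level, the calculation gives a barrier that comes to 6.5 kcal/mol in electronic energy above the separated molecules at B3LYP-D3(BJ)/def2-SVP in the gas phase. The step as a whole comes with a reaction energy that comes to -38.7 kcal/mol in electronic energy between the separate, relaxed molecules of the two sides at B3LYP-D3(BJ)/def2-SVP in the gas phase.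

Next I keep the basis set and strip the dispersion term. That single point has a barrier that comes to 17.1 kcal/mol in electronic energy above the separated molecules at B3LYP/def2-SVP//B3LYP-D3(BJ)/def2-SVP in the gas phase. For the step as a whole, the same single point has a reaction energy that comes to -28.9 kcal/mol in electronic energy between the separate, relaxed molecules of the two sides at B3LYP/def2-SVP//B3LYP-D3(BJ)/def2-SVP in the gas phase. At B3LYP-D3(BJ)/def2-SVP, in electronic energy, the D3(BJ) dispersion term lowers the barrier, counted from the separated molecules, by 10.6 kcal/mol.

Last, a change of functional and basis set at once, again as a single point. Here the calculation arrives at a barrier that comes to 8.2 kcal/mol in electronic energy above the separated molecules at PBE0-D3(BJ)/def2-TZVP//B3LYP-D3(BJ)/def2-SVP in the gas phase. The two sides of the step are separated by a reaction energy that comes to -44.1 kcal/mol in electronic energy between the separate, relaxed molecules of the two sides at PBE0-D3(BJ)/def2-TZVP//B3LYP-D3(BJ)/def2-SVP in the gas phase. Going from B3LYP-D3(BJ)/def2-SVP to PBE0-D3(BJ)/def2-TZVP//B3LYP-D3(BJ)/def2-SVP, in electronic energy in the gas phase, raises the barrier, counted from the separated molecules, by 1.7 kcal/mol.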